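Which of the two orientations in the cycloaddition of `C=[N+]([O-])CC` with `C#COC` has the lower barrier, and how far apart do the two barriers lie?

The answer starts at the drawn structures. In the nitrone `CC[N+:2](=[CH2:6])[O-:7]`, N2 carries an ethyl group and a formal positive charge, O7 carries a formal negative charge, and C6 is an unsubstituted methylene end. In the alkyne `CO[C:5]#[CH:9]`, C5 carries the methoxy group and C9 carries one hydrogen.

The two ends of the nitrone, C6 and O7, can meet the two alkyne carbons in two ways. On the path named substituted carbon at oxygen, C6-C9 and O7-C5 form, as in `CC[N+:2](=[CH2:6])[O-:7].CO[C:5]#[CH:9]>>CC[N:2]1[CH2:6][CH:9]=[C:5](OC)[O:7]1`, and the product is `CC[N:2]1[CH2:6][CH:9]=[C:5](OC)[O:7]1`. On the path named substituted carbon at carbon, C6-C5 and O7-C9 form, as in `CC[N+:2](=[CH2:6])[O-:7].CO[C:5]#[CH:9]>>CC[N:2]1[CH2:6][C:5](OC)=[CH:9][O:7]1`, and the product is `CC[N:2]1[CH2:6][C:5](OC)=[CH:9][O:7]1`. On both paths C6-N2 drops to a single bond, and the triple bond between C5 and C9 drops to a double bond. Each product is a ring of five atoms: N2, C6, O7 and the two former alkyne carbons.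

From these structures the forecaster reasoned that the methoxy oxygen would push electron density onto C9. C9 would then be the nucleophilic end of the alkyne, and C5 would be the centre best able to accept a bond from oxygen. The forecaster thought that the positive nitrogen would make C6 the electrophilic end of the nitrone and O7 its nucleophilic end. The best match should therefore join C6 to C9 and O7 to C5, and the charge developing at C5 should be stabilised by both oxygens. The forecaster argued that the other orientation would fight the polarisation of both partners. The forecaster expected that the path with the substituted carbon at oxygen would have the lower barrier. The forecaster guessed a figure for the gap between the two barriers.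

For the energies, energies are given in electronic energy at ωB97M-V/def2-TZVP//B3LYP-D3(BJ)/def2-SVP in the gas phase, unless something else is named, and a barrier is counted from the separated molecules. The blind forecast that the substituted carbon at oxygen path would have the lower barrier holds: the barrier in electronic energy above the separated molecules at ωB97M-V/def2-TZVP//B3LYP-D3(BJ)/def2-SVP in the gas phase on the substituted carbon at oxygen path, 11.4 kcal/mol, is lower than that on the substituted carbon at carbon path, 14.1 kcal/mol. On the size of the gap, the blind forecast of 4.0 kcal/mol for the gap by which the substituted carbon at oxygen path would lie below the other, both barriers taken in electronic energy above the separated molecules at ωB97M-V/def2-TZVP//B3LYP-D3(BJ)/def2-SVP in the gas phase, came out 1.3 kcal/mol too large, which counts as a hit.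

Next come the transition states, in each of which the reacting atoms form a ring of five atoms. The two forming bonds of each path are what to look at there. Throughout, the bond orders are of Wiberg's kind, in the IAO basis, at B3LYP-D3(BJ)/def2-SVP. C6-C9 stands at 33% of its change in bond order at the transition state of the substituted carbon at oxygen path, and O7-C5 stands at 24% of its change in bond order. Turning to the rival orientation, C6-C5 stands at 36% of its change in bond order at the transition state of the substituted carbon at carbon path, and O7-C9 stands at 26% of its change in bond order. The position along the path comes next: the transition state is early in both paths. Set side by side, the two paths are about the same in the mean share of their change in bond order that the two forming bonds have made and the synchronicity, all at the transition state.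

Now the verdict on the two barriers. In the calculation, the barrier in electronic energy above the separated molecules at ωB97M-V/def2-TZVP//B3LYP-D3(BJ)/def2-SVP in the gas phase of the substituted carbon at carbon path lies 2.7 kcal/mol above that of the substituted carbon at oxygen path. The substituted carbon at oxygen path is favoured over the substituted carbon at carbon path, of the paths computed.

The two products have energies of their own. For the overall reactions, the reaction energy in electronic energy between the separate, relaxed molecules of the two sides at ωB97M-V/def2-TZVP//B3LYP-D3(BJ)/def2-SVP in the gas phase on the substituted carbon at oxygen path, -61.3 kcal/mol, is lower than that on the substituted carbon at carbon path, -54.6 kcal/mol. A last comparison concerns the barriers once more: the barrier in electronic energy above the separated molecules at B3LYP-D3(BJ)/def2-SVP in the gas phase on the substituted carbon at carbon path, 8.9 kcal/mol, is higher than that on the substituted carbon at oxygen path, 5.9 kcal/mol.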